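I start with the molecules as drawn. One partner is `COC(=O)C[N+:5](=[CH2:1])[O-:6]`. N5 carries a formal plus charge and O6 a formal minus charge. C1 is a bare methylene end, double-bonded to N5. The one substituent sits on N5: a methylene group that carries the methyl ester group. The other partner is `c1cc([C:9]#[CH:8])ccn1`. C9 bears the pyridine ring. C8 is the terminal carbon and carries one hydrogen. So nothing but hydrogen sits on C1 and C8, and the ring sits on C9.

Now the fork. C1 and O6 are the two ends of one partner, and C8 and C9 are the two ends of the other. I see two ways to pair them. In the substituted carbon at carbon path, C1-C9 forms and O6-C8 forms: `COC(=O)C[N+:5](=[CH2:1])[O-:6].c1cc([C:9]#[CH:8])ccn1>>COC(=O)C[N:5]1[CH2:1][C:9](c2ccncc2)=[CH:8][O:6]1`. In the substituted carbon at oxygen path, C1-C8 forms and O6-C9 forms: `COC(=O)C[N+:5](=[CH2:1])[O-:6].c1cc([C:9]#[CH:8])ccn1>>COC(=O)C[N:5]1[CH2:1][CH:8]=[C:9](c2ccncc2)[O:6]1`. Each product holds a five-membered ring. In both products C1-N5 drops to a single bond and C8-C9 drops to a double bond.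

Which pairing should come with the lower barrier? The forecaster reasoned that the bond from C1 would be the more advanced one. It thought that C9 should stay the less-bonded centre, because the ring could delocalise whatever charge or spin built up there. It reasoned that this would need C1 on C8 and O6 on C9. The forecaster argued that the terminal carbon would have the larger coefficient in the filled frontier orbital of the alkyne and would pair best with C1. The forecaster judged that the pyridine ring would be too weak a withdrawing group to invert that orbital interaction. The forecaster expected that the substituted carbon at oxygen path would have the lower barrier.

Unless something else is named, an energy here is an electronic energy at ωB97M-V/def2-TZVP on geometries from B3LYP-D3(BJ)/def2-SVP in the gas phase and a barrier is counted from the separated molecules. On the two barriers, the blind forecast that the substituted carbon at oxygen path would have the lower barrier does not hold: the barrier in electronic energy above the separated molecules at ωB97M-V/def2-TZVP//B3LYP-D3(BJ)/def2-SVP in the gas phase on the substituted carbon at oxygen path, 9.1 kcal/mol, and that on the substituted carbon at carbon path, 9.8 kcal/mol, are about the same.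

I go to the transition states next, and I take them one at a time. Charges are IAO charges and bond orders are Wiberg bond orders in the IAO basis, at B3LYP-D3(BJ)/def2-SVP. C1-C9 has made 29% of its change in bond order at the transition state of the substituted carbon at carbon path, and O6-C8 has made 32% of its change in bond order. At the transition state of the substituted carbon at carbon path, O6-C8 and C1-C9 are about equally far along.

I turn to the rival. C1-C8 has made 34% of its change in bond order at the transition state of the substituted carbon at oxygen path, and O6-C9 has made 23% of its change in bond order. In each case the reacting atoms form a ring of five atoms. As for position on the path, the transition state is early in both paths.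

Now I set the two barriers against each other and commit to a reading. The barrier in electronic energy above the separated molecules at ωB97M-V/def2-TZVP//B3LYP-D3(BJ)/def2-SVP in the gas phase of the substituted carbon at carbon path and that of the substituted carbon at oxygen path lie 0.7 kcal/mol apart, which counts as about the same. The substituted carbon at oxygen path and the substituted carbon at carbon path lie too close to name a winner.

What sets the two saddle points apart? I take the charges atom by atom, beginning with the partner that holds N5. The charge on C1 at the transition state of the substituted carbon at oxygen path, -0.19 e, and that at the transition state of the substituted carbon at carbon path, -0.18 e, are about the same. The charge on O6 at the transition state of the substituted carbon at oxygen path, -0.44 e, is more negative than that at the transition state of the substituted carbon at carbon path, -0.41 e.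

Next come the alkyne carbons. One saddle point has -0.24 e on C8 at the transition state of the substituted carbon at oxygen path and 0.00 e on C9. The other has -0.10 e on C9 at the transition state of the substituted carbon at carbon path and -0.13 e on C8.

I move on to the ends of the two paths. The products are `COC(=O)CN1CC(c2ccncc2)=CO1` and `COC(=O)CN1CC=C(c2ccncc2)O1`. The reaction energy in electronic energy between the separate, relaxed molecules of the two sides at ωB97M-V/def2-TZVP//B3LYP-D3(BJ)/def2-SVP in the gas phase on the substituted carbon at carbon path, -54.7 kcal/mol, is higher than that on the substituted carbon at oxygen path, -56.0 kcal/mol.

One check remains. The barrier in electronic energy above the separated molecules at B3LYP-D3(BJ)/def2-SVP in the gas phase on the substituted carbon at oxygen path, 2.7 kcal/mol, is lower than that on the substituted carbon at carbon path, 3.9 kcal/mol.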